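What happens between this nitrile oxide and this imine, and what can I carry from it to a further reaction of the same class?

Start from the drawing and from the groups that sit on the reacting atoms: `C[C:8]#[N+:7][O-:3].C/[N:1]=[CH:2]/CC(F)F>>C[C:8]1=[N:7][O:3][C@H:2](CC(F)F)[N:1]1C`. The step drawn here, read from left to right, is a 1,3-dipolar cycloaddition of a nitrile oxide to an imine.

In the nitrile oxide, a methyl group sits on C8, and C8 is joined by a triple bond to N7. N7 carries a formal positive charge and is joined by a single bond to O3, which carries a formal negative charge. The reacting atoms of this molecule are the chain C8, N7, O3, and the methyl group is its one substituent.

In the imine, N1 and C2 are joined by a double bond. N1 bears a methyl group. C2 bears one hydrogen and a methylene group, and that methylene group leads on to a carbon with two fluorine atoms and one hydrogen. The fluorine atoms therefore stand two carbons away from C2, and none sits on a reacting atom.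

Two bonds form between the molecules. C8-N1 forms, joining the carbon end of the nitrile oxide to the nitrogen of the imine. O3-C2 forms, joining the oxygen end to the imine carbon. N1-C2 drops to a single bond. C8-N7, a triple bond in the reactant, is drawn as a double bond in the product. N7 and O3 are joined by a single bond on both sides of the drawing.

The product has a new five-membered ring of C8, N7, O3, C2 and N1, and it carries no formal charge. C2 is now a stereocentre bearing O3, N1, its hydrogen and the methylene group, and N1 bears C2, C8 and its methyl group.

Counted from the separated molecules; in this class two molecules meet at the saddle point; all at B3LYP-D3(BJ)/def2-SVP, geometries and harmonic frequencies too, as ideal gases at 298.15 K and 1 atm each. From electronic to Gibbs free energy a barrier adds three changes: zero-point energy, thermal enthalpy, and entropy times minus the temperature. This reaction's barrier: 5.4 kcal/mol in electronic energy, 17.9 kcal/mol in free energy; the correction is +12.5 kcal/mol. The entropy term alone comes to +12.2 kcal/mol: at the saddle point two molecules move as one unit, and free motion has turned into vibration. Four in five of 57 counted reactions of the class show a correction from +11.7 kcal/mol to +14.5 kcal/mol, median +13.4 kcal/mol; here it lies inside that range. What to try on a further reaction of the class: add 13.4 kcal/mol, allow a margin of 1.7 kcal/mol; at least four cases in five stayed inside that. For this reaction the sum is 18.8 kcal/mol, the computed barrier 17.9 kcal/mol: a gap of 0.9 kcal/mol, inside the margin.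

How often such an estimate holds was counted on some computed cases of the class; for further cases it may hold less often.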